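`C[C:6](C)=[S+:1][O-:8].FC(F)[C:5]#[CH:3]`

Two bonds have to be made in this step, C6-C3 and O8-C5, and you read them straight off the reaction as drawn: `C[C:6](C)=[S+:1][O-:8].FC(F)[C:5]#[CH:3]>>C[C:6]1(C)[S:1][O:8][C:5](C(F)F)=[CH:3]1`. As drawn, from left to right, this step is a 1,3-dipolar cycloaddition of a sulfine (a thiocarbonyl oxide) to an alkyne.

And what has to be broken? As drawn, no pair of atoms comes apart in this step. Two drawn bonds change their order: C6-S1 drops to a single bond, and C3-C5 drops to a double bond. S1-O8 is drawn as a single bond on both sides.

Take the sulfine on its own, `C[C:6](C)=[S+:1][O-:8]`. What do you see at its reacting atoms? Three atoms in a row: C6, S1 and O8. C6 is double-bonded to S1, S1 is single-bonded to O8, and the drawing puts a formal positive charge on S1 and a formal negative charge on O8. C6 carries two methyl groups and no hydrogen. Those two methyl groups are the only substituents on this molecule.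

Now the alkyne, `[CH:3]#[C:5]C(F)F`. Its reacting atoms are the two carbons of the triple bond, C3 and C5. C3 is the terminal carbon and bears one hydrogen. C5 bears the difluoromethyl group, whose carbon carries two fluorines and one hydrogen. So the two alkyne carbons differ, and the labels tell you where each one goes: C3 is joined to C6, and C5 is joined to O8.

What does the product look like? Here it is: `C[C:6]1(C)[CH:3]=[C:5](C(F)F)[O:8][S:1]1`. Walk around its ring: C6 to S1, S1 to O8, O8 to C5, C5 to C3, and C3 to C6. That makes a ring of five atoms, with sulfur and oxygen as neighbours and one carbon-carbon double bond, C3-C5. C6 now has four single bonds: two to its methyl groups, one to S1 and one to C3. C5 holds O8, C3 and the difluoromethyl group, and C3 keeps its hydrogen. The drawing of the product has no formal charges on S1 or O8.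

And at the saddle point? There the reacting atoms C6, S1, O8, C5 and C3 form a ring of five atoms.

At B3LYP-D3(BJ)/def2-SVP in the gas phase: electronic energies, counted from the complex of the two partners; a bond's progress is the share made of its change in Wiberg bond order between the path's two ends. The step has a barrier of 20.8 kcal/mol and a reaction energy of -53.8 kcal/mol. At the saddle point C6-C3 measures 2.20 Å (bond order 0.35) and O8-C5 measures 2.15 Å (bond order 0.28). At the saddle point the two forming bonds have come 30% of their way on the mean; its class, 405 steps computed alike, has a median of 30%, with eight of ten from 28% to 31%: this step lies at that median. Halved at the median of their reaction energies, -57.5 kcal/mol, these steps show a median of 29% at the saddle points of the more downhill half and of 30% in the other half: within a point of each other: in this class the two halves do not part; this step is of the less downhill half. Three classes computed alike, in the order of their median reaction energies, each with that median and with the median of how far the bonds have come at its saddle points: this step's own class, 405 steps: -57.5 kcal/mol, 30%; 162 steps of the kind a [3,3]-sigmatropic rearrangement of an allylic cyanate or thiocyanate to an isocyanate or isothiocyanate: -29.8 kcal/mol, 38%; 42 steps of the kind a Chugaev elimination: +2.6 kcal/mol, 45%. A next step of this step's class has 2 points to allow for around the class's median: eight of ten or more of its steps keep within that. A basis as small as def2-SVP describes oxidised sulfur poorly. On the same geometries the more reliable ωB97M-V/def2-TZVP gives this step a barrier of 26.9 kcal/mol and a reaction energy of -45.7 kcal/mol. At ωB97M-V/def2-TZVP the median reaction energy for this step's class would be about -50 kcal/mol in place of -57.5 kcal/mol.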